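The forecaster could see the drawn structures, the list of bonds that change, the level of theory and the medium, and could see no number from the calculation. The step as drawn is `COC[C@@H:5]1[C:7](=O)[CH:4]=[C:6]1OC>>COC/[CH:5]=[C:6](\OC)[CH:4]=[C:7]=O`. The step drawn here, read from left to right, is an electrocyclic ring opening of a cyclobutenone to a vinylketene.

The reactant holds a four-membered ring with a carbonyl group and one ring double bond. Its ring atoms run in the order C5, C7, C4, C6. C7 carries the carbonyl oxygen, C6 carries a methoxy group, and C5 carries a methoxymethyl group and a hydrogen. The ring double bond joins C4 and C6. The product is an open chain that runs from C5 through C6 and C4 to C7, and C7 ends in the carbon-oxygen double bond of the ketene. C7-C5 breaks, C7-C4 rises to a double bond, C6-C5 rises to a double bond, and C4-C6 drops to a single bond.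

The forecaster reasoned that nothing would have to be made and that electrons would only be redistributed. The forecaster pictured a single pericyclic event in which the electrons of C7-C5 would feed into the carbonyl to build the ketene at C7. The forecaster reasoned that the ketene would be complete only once C7-C5 was largely broken, and that this would push the barrier up. The forecaster expected two things to pull the barrier down: the methoxy group on C6 acting as a pi donor, and the release of the closed ring. From this balance the forecaster guessed a single figure for the barrier. The forecaster expected C7-C5 to be stretched clearly past its normal length at the transition state. The forecaster concluded that the transition state would lie roughly midway between the closed and open forms, and that it would be neither clearly early nor clearly late.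

Turning to the calculation, the path runs in one stage. The computed path begins with C7-C5 at 1.58 Å at the reactant end of the path and passes through C7-C5 at 2.15 Å at the transition state. The forecast of 2.10 Å for C7-C5 came out 0.05 Å too short, which counts as a hit.

For the bonds at the saddle point, bond orders are Wiberg bond orders in the IAO basis and charges are IAO charges, at B3LYP-D3(BJ)/def2-SVP. The saddle point carries a bond order of 0.39 for C7-C5 at the transition state. Beside it stand a bond order of 1.39 for C7-C4, a bond order of 1.29 for C6-C5 and a bond order of 1.27 for C4-C6. C7-C5 has covered 59% of the way to its product bond order. On the place of the saddle point along the path, the blind forecast that the transition state would be central holds: the saddle point is central.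

The charges at the two ends of the breaking bond come next. The carbonyl end runs from C7 with a charge of 0.37 e at the reactant end of the path to C7 with a charge of 0.40 e at the transition state. The other end runs from C5 with a charge of -0.19 e at the reactant end of the path to C5 with a charge of -0.27 e at the transition state.

That leaves the energies. For these, unless something else is named, an energy here is a free energy (harmonic, 1 M) at ωB97M-V/def2-TZVP on geometries from B3LYP-D3(BJ)/def2-SVP in the gas phase, and a barrier is counted from the reactant at its lowest located minimum. The ring opening carries a reaction energy of 4.3 kcal/mol in free energy (harmonic, 1 M) between the separate, relaxed molecules of the two sides at ωB97M-V/def2-TZVP//B3LYP-D3(BJ)/def2-SVP in the gas phase. To cross the saddle point, the reactant faces a barrier in free energy (harmonic, 1 M) above the reactant at its lowest located minimum at ωB97M-V/def2-TZVP//B3LYP-D3(BJ)/def2-SVP in the gas phase that comes to 24.7 kcal/mol. The blind forecast of 28.0 kcal/mol for the barrier in free energy (harmonic, 1 M) above the reactant at its lowest located minimum at ωB97M-V/def2-TZVP//B3LYP-D3(BJ)/def2-SVP in the gas phase came out 3.3 kcal/mol too high.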